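Which bonds are made and broken in the step `[BH3-:4][NH3+:1].C1C[C:9](=[O:3])CCO1>>[BH2:4][NH2:1].C1C[CH:9]([OH:3])CCO1`, and how large is its barrier? The step drawn here, read from left to right, is a transfer of two hydrogens from an amine borane to a carbonyl group. H1-O3 and H4-C9 have to form, and H1-N1 and B4-H4 have to break.

The amine borane, `[BH3-:4][NH3+:1]`, has two heavy atoms. B4 bears three hydrogens, H4 among them, and is drawn with a formal negative charge. N1 bears three hydrogens, H1 among them, and is drawn with a formal positive charge. A single bond joins B4 to N1, and neither atom bears anything else.

The carbonyl compound, `[O:3]=[C:9]1CCOCC1`, is a six-membered ring of five carbons and one oxygen. C9 is the ring carbon of the carbonyl group, joined by a double bond to O3, which bears no hydrogen, and by single bonds to two ring methylene groups. The ring oxygen stands opposite C9, and two methylene groups lie between them on each side of the ring.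

Both new bonds are made at the two ends of the carbonyl group, and both hydrogens come from the one molecule: H4 passes from B4 to C9, and H1 passes from N1 to O3. C9-O3 drops to a single bond. In the new alcohol, `[OH:3][CH:9]1CCOCC1`, C9 is a ring carbon bearing the former H4 and a hydroxyl group made of O3 and the former H1, and the six-membered ring stands unchanged. The other product, `[BH2:4][NH2:1]`, is drawn without formal charges, with two hydrogens left on each of B4 and N1.

Electronic energies in the gas phase, barriers from the complex of the two partners; both levels on geometries from B3LYP-D3(BJ)/def2-SVP. The barriers here count from the complex to which the two molecules first bind: at B3LYP-D3(BJ)/def2-SVP it lies 13.9 kcal/mol below them, and from them the barrier would read -0.9 kcal/mol, a negative number. Keep basis-set superposition in mind: with a double-zeta basis, partners that sit close use each other's basis functions, so the complex and the saddle point both come out a few kcal/mol too low relative to the separated molecules. +2.6 kcal/mol: by so much this step's barrier moves from B3LYP-D3(BJ)/def2-SVP, 13.0 kcal/mol, to ωB97M-V/def2-TZVP, 15.6 kcal/mol. Its class, 155 steps computed alike, has a median of +3.4 kcal/mol for that change, with eight of ten from +2.4 kcal/mol to +4.3 kcal/mol: this step lies inside that span. The barrier at B3LYP-D3(BJ)/def2-SVP with the class's median added came within 1.0 kcal/mol of the barrier at ωB97M-V/def2-TZVP in eight of ten or more of these steps: allow for as much on a next step of the class. On this step itself 13.0 kcal/mol with the median added gives 16.4 kcal/mol, 0.8 kcal/mol from the 15.6 kcal/mol at ωB97M-V/def2-TZVP: within that allowance; without the median added the miss is 2.6 kcal/mol; this step is itself among the 155 steps counted.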